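Which bonds have to be made and broken in `C[Si](C)(C)C[CH2:6][CH2:5][O:4][CH:7]=[O:9]>>C[Si](C)(C)C[CH:6]=[CH2:5].[O:4]=[CH:7][OH:9]`? The step drawn here, read from left to right, is an ester pyrolysis (syn elimination of an acid from a carboxylic or carbonic ester). You can read the answer off the labels: one bond forms, H6-O9, and two bonds break, H6-C6 and C5-O4.

What are you looking at on the left? The reactant is a formate ester whose alcohol part is a three-carbon chain capped by a trimethylsilyl group. Walk along it from the ester end. C7 carries one hydrogen and the carbonyl oxygen O9, and O4 joins C7 to C5. C5 is a methylene group bearing O4. C6, next along the chain, is a methylene group too, and H6 is one of its two hydrogens. Beyond C6 stands one further methylene group, unlabelled, and that carbon is bonded to the silicon, which carries three methyl groups. The silicon is outside the set of reacting atoms.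

Where does H6 end up? On O9, the carbonyl oxygen of the same molecule. And O4? With C5-O4 lost, it stays on C7: O4-C7 rises to a double bond, and C7-O9 drops to a single bond. C6-C5 rises to a double bond. At the saddle point the reacting atoms form a ring of six atoms: H6, C6, C5, O4, C7 and O9.

Two molecules stand on the right. One is allyltrimethylsilane, with C5 now a terminal methylene group and C6 bearing a single hydrogen beside the silylmethyl group. The other is formic acid, with O4 as its carbonyl oxygen and O9 as its hydroxyl oxygen, carrying H6.

Gas phase, electronic energies, barriers from the reactant at its lowest located minimum; the geometries come from B3LYP-D3(BJ)/def2-SVP. Between B3LYP-D3(BJ)/def2-SVP and ωB97M-V/def2-TZVP this step's barrier moves by +3.5 kcal/mol: from 49.3 kcal/mol to 52.8 kcal/mol. For that change the class's median is +4.6 kcal/mol over 95 steps computed alike; eight of ten lie between +3.4 kcal/mol and +6.2 kcal/mol; this step lies inside that span. In eight of ten or more of these steps the class's median, added to the barrier at B3LYP-D3(BJ)/def2-SVP, gave the barrier at ωB97M-V/def2-TZVP to within 1.6 kcal/mol: on a next step of the class computed alike allow for that much. On this step itself 49.3 kcal/mol with the median added gives 53.9 kcal/mol, 1.1 kcal/mol from the 52.8 kcal/mol at ωB97M-V/def2-TZVP: within that allowance; taken as it is, the barrier at B3LYP-D3(BJ)/def2-SVP misses that at ωB97M-V/def2-TZVP by 3.5 kcal/mol; this step is one of the 95 steps counted.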